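`C[CH2:4]/[CH:7]=[CH:8]\[N:14]=[CH2:3]>>C[CH-:4]/[CH:7]=[CH:8]\[NH+:14]=[CH2:3]` is the first reaction of the pair, and `C[C:13](/[CH:1]=[CH:5]\O)=[C:6](/C)N>>C[C:13]1=[CH:1][C@H:5](O)[C@:6]1(C)N` is the second reaction. How do the barriers of the carbon-to-nitrogen hydrogen shift and of the closure of a diene to a cyclobutene stand to each other in electronic energy, and how do they stand in free energy?

The first reaction starts from `C[CH2:4]/[CH:7]=[CH:8]\[N:14]=[CH2:3]`, an open chain of five carbon atoms and one nitrogen atom. At one end stands a methylene group, C3, doubly bonded to the nitrogen N14, so the molecule is an imine. N14 carries no hydrogen; its other substituent is the alkene carbon C8, which is doubly bonded to C7, and the double bond is drawn cis. C7 is joined to C4, a saturated carbon that bears two hydrogen atoms, one of them H4, and the terminal methyl group. The two double bonds are thus separated by one single bond, and the ethyl group hangs on the carbon end of this four-atom unit. One bond breaks and one forms. C4-H4 breaks and N14-H4 forms: the hydrogen leaves the saturated carbon and arrives at the nitrogen. The product `C[CH-:4]/[CH:7]=[CH:8]\[NH+:14]=[CH2:3]` keeps the same chain and the same drawn positions of the double bonds, between C3 and N14 and between C7 and C8. What is new is a nitrogen-hydrogen bond, a formal positive charge on N14 and a formal negative charge on C4, which now bears one hydrogen and the methyl group. No ring is present at the start or at the end, and no atom leaves the molecule.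

The second reaction starts from `C[C:13](/[CH:1]=[CH:5]\O)=[C:6](/C)N`, a diene of four carbon atoms, C6, C13, C1 and C5, that bears four substituents. C6 carries an amino group and a methyl group, C13 a methyl group, and C5 a hydroxyl group; C1 has a hydrogen alone. The double bonds are drawn between C6 and C13 and between C1 and C5, with the single bond from C13 to C1 between them. C6-C5 forms and joins the two ends of the diene; it is the one bond that forms, and none breaks. C6-C13 drops to a single bond, C5-C1 drops to a single bond, and C13-C1 rises to a double bond. The product `C[C:13]1=[CH:1][C@H:5](O)[C@:6]1(C)N` is a cyclobutene: a ring of four carbon atoms with one double bond, between C13 and C1. C5 and C6 have become saturated ring carbons, each drawn with a defined configuration; C5 holds the hydroxyl group and a hydrogen, C6 the methyl and amino groups. Every hydrogen stays on the atom that held it at the start.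

Some features are shared. Each reactant is an open chain with two conjugated double bonds, each is neutral, and each product has the composition of its reactant. The differences are many. The imine has nitrogen within the conjugated chain, whereas the diene has nitrogen and oxygen attached to it as substituents. The hydrogen shift leaves the chain open and creates two formal charges; the ring closure creates a ring and two stereocentres and leaves the product without formal charge. The hydrogen shift moves one atom from one site to another, while the ring closure redistributes three drawn bond orders around a new carbon-carbon bond. The molecules also differ in size and in the number of methyl groups. Read off the two drawings, in the first reaction a hydrogen is among the atoms whose bonds form or break, in the second reaction none is; both start from one molecule and end as one.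

The level is ωB97M-V/def2-TZVP on geometries from B3LYP-D3(BJ)/def2-SVP in the gas phase throughout; each barrier is counted from the minimum at the reactant end of the path. Zero-point and thermal terms come from a frequency calculation at B3LYP-D3(BJ)/def2-SVP, at 298.15 K. From electronic energy to free energy, the first reaction's barrier in kcal/mol reads 49.3 (electronic energy), 45.8 (zero-point energy added), 45.5 (enthalpy), 46.5 (free energy, harmonic, 1 atm), 46.2 (free energy, low modes after Grimme, 1 M). The second reaction's barrier in kcal/mol: electronic energy 49.7; with zero-point energy 48.1; enthalpy 47.7; free energy (harmonic, 1 atm) 48.7; free energy (low modes after Grimme, 1 M) 48.6. Moving the standard state from 1 atm to 1 M leaves both free-energy barriers as they are: in each reaction one species goes in and one saddle point comes out. The low modes' treatment after Grimme moves the first reaction's barrier by -0.3 and the second's by -0.1 kcal/mol in the last step, apart from the standard state.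

The transfer of H4 from C4 to N14 can be set beside other computed cases of its type: among the 624 reactions from one molecule, where a hydrogen goes from carbon to nitrogen, the zero-point step has a median of -3.9 and its first and last tenth at -4.9 and -3.1 kcal/mol: the first reaction's, -3.5 kcal/mol, lies between these two tenths. Closure of the cyclobutene ring has its own reference set: among the 2,894 reactions from one molecule with no hydrogen among the atoms whose bonds form or break, whose changing bonds close a ring of four, the zero-point step has a median of -1.9 and its first and last tenth at -3.3 and -0.8 kcal/mol: the second reaction's, -1.6 kcal/mol, lies between these two tenths. For the hydrogen shift and the ring closure side by side, the calculation finds that adding zero-point energy moves the first reaction's barrier by -3.5 and the second reaction's by -1.6 kcal/mol: the first reaction's step is the lower by 1.9 kcal/mol. Counting bonds to hydrogen off the drawings gives nine in the imine and eleven in the substituted diene; in the computed spectra, the first reaction has nine modes above 2,500 cm-1 in the reactant and eight at the saddle point; the second has eleven and eleven; in both the first count equals the number of bonds to hydrogen atoms. C4-H4, the bond that breaks in the hydrogen shift, is one of the nine: the modes above 2,500 cm-1 move the first reaction's barrier by -4.0 and the second's by -0.6 kcal/mol: the first reaction's part is the lower by 3.4 kcal/mol; all other modes together move the first's by +0.5 and the second's by -1.0 kcal/mol. Beyond the present two cases, the zero-point step is the lower where a hydrogen is among the atoms whose bonds form or break, as in 79 of 100 pairs of this kind. In the first reaction the bond to hydrogen that is being broken has lost its stiff stretch at the saddle point: that motion has become the way over the barrier; half a quantum of a stretch near 3,000 cm-1, some 4 kcal/mol, is no longer there to be paid. Between the hydrogen shift and the cyclobutene closure, in electronic energy the two barriers lie within 1.0 kcal/mol of each other; in free energy (low modes after Grimme, 1 M) the second reaction's is the higher by 2.4 kcal/mol.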